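Look at what is drawn before you think about energies. One partner is `Cl[C:5]#[N+:9][N-:4]c1ccccc1`, with chlorine on C5 and a phenyl ring on N4. The other is `[CH2:6]=[C:2](C)C(C)=O`, which carries a methyl group and an acetyl group on C2, while C6 is a bare methylene end. The reaction as drawn is `Cl[C:5]#[N+:9][N-:4]c1ccccc1.CC(=O)[C:2](C)=[CH2:6]>>CC(=O)[C@:2]1(C)[C:5](Cl)=[N:9][N:4](c2ccccc2)[CH2:6]1`. Two bonds form, C5-C2 and N4-C6, and a ring of five atoms closes.

What is changed? Swap the acetyl group for an ethyl group and the second partner becomes `[CH2:6]=[C:2](C)CC`. The group sits directly on C2, an atom where a new bond forms.

Which way should that push the barrier? The forecaster reasoned that the ethyl group would leave an ordinary, unactivated alkene. It reasoned that the acetyl group would conjugate with the double bond and pull electron density out of it. It expected the phenyl ring on N4 to make the other partner a good donor, so that pairing should be favourable. The forecaster concluded that the acetyl member should have the lower barrier and guessed a definite gap between the two members.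

Energies now: what follows is electronic energy at ωB97M-V/def2-TZVP on geometries from B3LYP-D3(BJ)/def2-SVP in the gas phase, with each barrier counted from the separated molecules, wherever nothing else is named. The blind forecast that the acetyl member would have the lower barrier holds: the barrier in electronic energy above the separated molecules at ωB97M-V/def2-TZVP//B3LYP-D3(BJ)/def2-SVP in the gas phase for the ethyl member, 5.4 kcal/mol, is higher than that for the acetyl member, 1.0 kcal/mol. Set side by side in the calculation, the barrier in electronic energy above the separated molecules at ωB97M-V/def2-TZVP//B3LYP-D3(BJ)/def2-SVP in the gas phase of the ethyl member lies 4.4 kcal/mol above that of the acetyl member. On the size of that gap, the blind forecast of 3.0 kcal/mol for the gap by which the acetyl member would lie below the other, both barriers taken in electronic energy above the separated molecules at ωB97M-V/def2-TZVP//B3LYP-D3(BJ)/def2-SVP in the gas phase, came out 1.4 kcal/mol too small, which counts as a hit.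

Now open up the two transition states and take the bonds one at a time. Fix the terms: bond orders are Wiberg bond orders in the IAO basis, at B3LYP-D3(BJ)/def2-SVP. Start with C5-C2, the bond that forms at the carbon bearing the changed group. Comparing the optimised structures, the two members are about the same in the C5-C2 distance, the share of its change in bond order that C5-C2 has made and the share of its change in bond order that N4-C6 has made, all at the transition state.

Then N4-C6 closes on the methylene end, at the far side of the alkene from that group. What do you find there? The calculation has it that N4-C6 at the transition state of the ethyl member, 2.50 Å, is longer than that bond at the transition state of the acetyl member, 2.41 Å. Within the acetyl member, at the transition state of the acetyl member, N4-C6 and C5-C2 are about equally far along. And where do these saddle points lie? On the computed path, the transition state is early in both members.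

Where does the step end? As computed, the reaction energy in electronic energy between the separate, relaxed molecules of the two sides at ωB97M-V/def2-TZVP//B3LYP-D3(BJ)/def2-SVP in the gas phase for the acetyl member, -73.9 kcal/mol, is higher than that for the ethyl member, -76.8 kcal/mol.

Does the N4-C6 distance at the transition state go along with the barrier here?

In this pair the lower barrier in electronic energy above the separated molecules at ωB97M-V/def2-TZVP//B3LYP-D3(BJ)/def2-SVP in the gas phase goes with the shorter N4-C6 distance at the transition state.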